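The forecaster thought at once of a cycloaddition between a furan ring and a nitroso group. I want to retrace that thinking, then go through the calculation one item at a time.

The structures come before anything else. Partner A is `CC(=O)N[c:3]1[cH:1][cH:6][cH:5]o1`, which bears C1, C3, C5 and C6, and partner B is `C[N:4]=[O:8]`, which bears N4 and O8. The whole step is `CC(=O)N[c:3]1o[cH:5][cH:6][cH:1]1.C[N:4]=[O:8]>>CC(=O)N[C@:3]12O[C@H:5]([CH:6]=[CH:1]1)[O:8][N:4]2C`. Two bonds form: C3-N4 forms and C5-O8 forms. C3 carries the acetamido group. C5 is the ring carbon on the other side of the ring oxygen. The reacting atoms close a ring of six atoms at the transition state, and the arrangement is endo.

Now the reasoning from the structures alone. The forecaster reasoned that the acetamido group would push electron density across the ring toward C5. It reasoned that C5 should therefore be the nucleophilic end of the furan. The forecaster expected C5-O8 to be fairly short at the transition state. It expected C3-N4 to be considerably longer there, since the forecaster thought C3 the less nucleophilic end. On the energy, the forecaster judged the nitroso group a very reactive partner. It reasoned that the donor substituent should make up for what the furan ring gives up. The forecaster assumed a strongly exothermic reaction, so it expected an early transition state with long forming bonds.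

I leave that there and turn to the calculation. I take geometry before energy. I start at the carbon that bears the acetamido group. The optimised saddle point has C3-N4 measuring 1.72 Å at the transition state. On this distance, the forecast of 2.35 Å for C3-N4 is 0.63 Å longer than the calculated value. For scale, the same bond ends as C3-N4 measuring 1.51 Å at the product end of the path.

Next the other end of the furan. There the calculation finds C5-O8 measuring 2.05 Å at the transition state. The forecast of 1.98 Å for C5-O8 is 0.07 Å shorter than the calculated value and counts as a hit. This bond finishes as C5-O8 measuring 1.45 Å at the product end of the path.

Lengths are one measure. Bond orders are another, and I need a convention for them: charges are IAO charges and bond orders are Wiberg bond orders in the IAO basis, at B3LYP-D3(BJ)/def2-SVP. With that settled, C3-N4 has made 70% of its change in bond order at the transition state. At the oxygen end, C5-O8 has made 39% of its change in bond order. I also want the order of events along the whole path, and here along the path C3-N4 changes before C5-O8. Averaging the pair, the two forming bonds have made 55% of their change in bond order on average at the transition state. Where does the saddle point sit between the two sides? The blind forecast that the transition state would be early does not hold: the transition state is central.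

Only the energy is left. I fix the convention before I quote anything: the level is ωB97M-V/def2-TZVP//B3LYP-D3(BJ)/def2-SVP in the gas phase and the energies are given in electronic energy, unless something else is named; a barrier is counted from the separated molecules. What comes back on going to the product is a -8.8 kcal/mol reaction energy in electronic energy between the separate, relaxed molecules of the two sides at ωB97M-V/def2-TZVP//B3LYP-D3(BJ)/def2-SVP in the gas phase. The climb to the saddle point comes out as a 14.7 kcal/mol barrier in electronic energy above the separated molecules at ωB97M-V/def2-TZVP//B3LYP-D3(BJ)/def2-SVP in the gas phase. As for its height, the blind forecast of 13.0 kcal/mol for the barrier in electronic energy above the separated molecules at ωB97M-V/def2-TZVP//B3LYP-D3(BJ)/def2-SVP in the gas phase lies 1.7 kcal/mol under the calculated value and counts as a hit.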